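Read the groups at the reacting atoms straight off the drawing: `CC(C)(C)c1cccc(-[c:4]2[n:9][s:8][c:2](=O)[o:7]2)c1>>CC(C)(C)c1cccc([C:4]#[N+:9][S-:8])c1.O=[C:2]=[O:7]`. As drawn, from left to right, this step is a loss of carbon dioxide from a 1,3,4-oxathiazol-2-one to a nitrile sulfide.

What do you have on the left? One molecule, `CC(C)(C)c1cccc(-[c:4]2[n:9][s:8][c:2](=O)[o:7]2)c1`, built around a five-membered ring. Go round that ring and you pass C4, N9, S8, C2 and O7, and then you are back at C4. Which groups sit on these atoms? C4 carries a benzene ring through a single carbon-carbon bond, and that benzene ring bears a tert-butyl group in the meta position. N9 and S8 carry no group at all: each is bonded only to its two ring neighbours. C2 carries a carbonyl oxygen outside the ring, and O7 is bonded only to C4 and C2. No hydrogen stands on any of the five ring atoms.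

Now, which bonds must change to reach the right-hand side? Two bonds break, C4-O7 and S8-C2. Those two cuts divide the ring into two fragments. One holds C2, O7 and the carbonyl oxygen; the other holds C4, N9 and S8, with the substituted benzene ring still on C4. Does a bond form between atoms that were apart in the reactant? No: every bonded pair on the right is already a bonded pair on the left, and the nitrogen-sulfur bond stays in place.

What is new on the right? C2-O7 rises to a double bond, which gives carbon dioxide, with C2 double-bonded to both of its oxygens. In the other product, C4-N9 is drawn as a triple bond, N9 bears a formal positive charge, and S8 is a terminal atom with a formal negative charge.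

B3LYP-D3(BJ)/def2-SVP for energies, geometries and harmonic frequencies alike, an ideal gas at 298.15 K and 1 atm; in this class one molecule passes through the saddle point, and barriers count from the reactant at its lowest located minimum. The Gibbs free energy of activation is the electronic barrier plus the changes in zero-point energy and thermal enthalpy, plus the entropy term, which is minus the temperature times the change in entropy. 33.3 kcal/mol in electronic energy, 29.6 kcal/mol in free energy: a correction of -3.7 kcal/mol. By itself the entropy term is -2.1 kcal/mol: on one molecule's way to the saddle point, translation and nearly all rotation stay as they were. Over 197 counted reactions of the class: a median of -3.4 kcal/mol, -4.0 kcal/mol to -2.9 kcal/mol for four in five; here it lies inside that range. Taking 3.4 kcal/mol off the electronic barrier of each of these reactions gave the one in free energy to within 0.6 kcal/mol in at least four cases in five: the margin to keep. Here: 29.9 kcal/mol with the median correction, 29.6 kcal/mol by the calculation: 0.3 kcal/mol apart, inside the margin. On the same geometries the more reliable ωB97M-V/def2-TZVP gives this step an electronic barrier of 40.8 kcal/mol.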